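`C1CC1[C:5]#[N+:3][CH2-:8].[CH2:1]=[O:9]`

Two bonds have to be made and none has to be broken outright: C5-C1 and C8-O9 form in `C1CC1[C:5]#[N+:3][CH2-:8].[CH2:1]=[O:9]>>C1CC1[C:5]1=[N:3][CH2:8][O:9][CH2:1]1`. Take nothing on trust beyond what the drawing plainly shows, and read it atom by atom. On the left stands `[CH2-:8][N+:3]#[C:5]C1CC1`, which carries a three-membered ring. That ring is bonded to C5. The chain runs C5, N3, C8: C5 is triply bonded to N3, N3 bears a positive formal charge, and C8, a methylene end, bears a negative one. Its partner `[CH2:1]=[O:9]` has two heavy atoms, C1 and O9, joined by a double bond. Now check the labels across the arrow: C1 goes to C5, the carbon that holds the ring, and O9 goes to C8, the methylene end. C1-O9 drops to a single bond, and C5-N3 to a double bond. On the right stands `[CH2:8]1[N:3]=[C:5](C2CC2)[CH2:1][O:9]1`, which holds a new five-membered ring. The new ring runs C5, N3, C8, O9, C1 and back to C5. Three of its members, C5, N3 and C8, come from one molecule, and two, C1 and O9, from the other.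

As drawn, from left to right, this step is a 1,3-dipolar cycloaddition of a nitrile ylide to a carbonyl group.

Numbers need their terms fixed, or they say nothing. Here the level is B3LYP-D3(BJ)/def2-SVP in the gas phase, energies are told in electronic energy and a barrier is measured from the complex of the two partners, save where something else is named. By bond order is meant the Wiberg bond order in the IAO basis, by charge the IAO charge.

How far apart do C5 and C1 stand at a point on the climb, and C8 and O9? The point at 26% of the stretch of the path in which the bonds change has an electronic energy at B3LYP-D3(BJ)/def2-SVP in the gas phase of 1.7 kcal/mol above the complex of the two partners, with 2.20 Å for C5-C1 (bond order 0.29), 2.64 Å for C8-O9 (0.11). Keep C5-C1 and C8-O9 in view.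

Where does the transition state lie? The transition state is reached at 32% of the stretch of the path in which the bonds change. How high is it? In the calculation, the climb comes out as a barrier of 1.8 kcal/mol above the complex of the two partners, in electronic energy at B3LYP-D3(BJ)/def2-SVP in the gas phase. Set right beside it stands a barrier of 2.5 kcal/mol above the complex of the two partners, in electronic energy at ωB97M-V/def2-TZVP//B3LYP-D3(BJ)/def2-SVP in the gas phase.

And by the bond orders of C5-C1 and C8-O9, is that transition state early or late? The two forming bonds have made 20% of their change in bond order at the transition state, on average: by that measure (under 40% early, over 60% late) it is early; where it lies on the way, in per cent of the stretch, is another measure. The path has a single stage.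

Past that saddle, what separates C5 from C1, and C8 from O9? The point at 49% of the stretch of the path in which the bonds change has an electronic energy at B3LYP-D3(BJ)/def2-SVP in the gas phase of 0.3 kcal/mol below the complex of the two partners, with 1.93 Å for C5-C1 (bond order 0.56), 2.37 Å for C8-O9 (0.27).

The path goes on beyond the point at 49% of that stretch: the energy there is still 54.0 kcal/mol above the minimum at the product end of the path. The calculation finds a reaction energy that comes to -54.3 kcal/mol between the minima at the two ends of the path, in electronic energy at B3LYP-D3(BJ)/def2-SVP in the gas phase. For steps of this kind the more reliable ωB97M-V/def2-TZVP puts the reaction energy about 7 kcal/mol lower than B3LYP-D3(BJ)/def2-SVP does, which would make it about -61 kcal/mol for this step.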